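`[CH2:4]=[NH+:3][CH2-:1].C[CH:9]=[CH2:7]>>C[C@H:9]1[CH2:1][NH:3][CH2:4][CH2:7]1`

`[CH2:4]=[NH+:3][CH2-:1].N#CC[CH:9]=[CH2:7]>>N#CC[C@@H:9]1[CH2:1][NH:3][CH2:4][CH2:7]1`

The pair shown is made of two reactions of a single class: each time, from left to right as drawn, a 1,3-dipolar cycloaddition of an azomethine ylide to an alkene.

One change between the two: where the methyl member has a methyl group on C9, the cyanomethyl member has a cyanomethyl group. Left-hand side, both members: the azomethine ylide `[CH2:4]=[NH+:3][CH2-:1]`, N3 carrying the plus charge and C1 the minus charge, plus an alkene, `C[CH:9]=[CH2:7]` for the methyl member and `N#CC[CH:9]=[CH2:7]` for the cyanomethyl member. Right-hand side: one neutral saturated ring of five atoms, `C[C@H:9]1[CH2:1][NH:3][CH2:4][CH2:7]1` and `N#CC[C@@H:9]1[CH2:1][NH:3][CH2:4][CH2:7]1` respectively, running C1, N3, C4, C7, C9. New on the right in both: C4-C7 and C1-C9 form. C4-N3 drops to a single bond, C7-C9 drops to a single bond; no bond breaks. The changed group sits on C9 itself, an atom whose bonds change, on both sides: an alkene carbon on the left, a ring carbon bonded to C1 and C7 on the right. In the cyanomethyl member a methylene stands between C9 and the cyano group.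

For both members the reaction energy is taken between the separate, relaxed molecules of the two sides, right-hand side less left-hand side; the reaction energies compared are electronic ones, for the gas phase; the structures of reactants and products were optimised once, at B3LYP-D3(BJ)/def2-SVP, and both levels use them; reaction energies are ranked with their signs, the more negative being the lower, and not ranked at 1.0 kcal/mol or less apart.

The methyl member's reaction energy at M06-2X/def2-TZVP amounts to -69.1 kcal/mol, the cyanomethyl member's to -70.9 kcal/mol; the two differ by 1.8 kcal/mol, with the cyanomethyl member the lower.

At ωB97M-V/def2-TZVP, -72.0 kcal/mol is computed as the reaction energy of the methyl member, -73.9 kcal/mol as that of the cyanomethyl member, so that the cyanomethyl member lies 1.9 kcal/mol lower.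

The difference, the cyanomethyl member's reaction energy less the methyl member's, is itself a reaction energy: that of a formal exchange, the cyanomethyl member's reaction run forwards and the methyl member's run backwards.

From M06-2X/def2-TZVP to ωB97M-V/def2-TZVP, -2.9 kcal/mol is the shift of the methyl member's reaction energy and -3.0 kcal/mol that of the cyanomethyl member's; that takes the difference from -1.8 kcal/mol to -1.9 kcal/mol: a change of 0.1 kcal/mol.

For this class the count runs over 603 pairs, which draw on 487 reactions: signs aside, the median is 4.4 kcal/mol for a reaction energy's shift and 0.3 kcal/mol for a difference's change, and 0.7 kcal/mol bounds the change in eight pairs out of ten; a lower member is named at M06-2X/def2-TZVP in 473 pairs; at ωB97M-V/def2-TZVP that member stays lower in 445, gives way in none, and the call is too close in 28; this pair was itself counted for the class.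

Given a further pair from this class, no correction is applied: the difference at M06-2X/def2-TZVP is taken over at ωB97M-V/def2-TZVP, and eight times out of ten that misses by 0.7 kcal/mol or less; the lower member stays the lower in 445 of 473 pairs that can be ranked; a difference changes by 0.3 kcal/mol in the median, a reaction energy on its own shifts by 4.4 kcal/mol: at least twice as much; the 0.7 kcal/mol reflects how the differences scatter, not how accurate either level is.

Carried over unchanged, this pair's difference would be off by 0.1 kcal/mol, within the 0.7 kcal/mol allowed; and the cyanomethyl member keeps the lower reaction energy from M06-2X/def2-TZVP to ωB97M-V/def2-TZVP.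

How often such an estimate holds was counted on some computed cases of the class; for further cases it may hold less often.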